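`Clc1ccc([C@H:9]([O:3][CH:4]=[CH2:6])[CH:1]=[CH2:7])cc1`

C6-C7 forms and O3-C9 breaks: these are the one bond to be made and the one bond to be broken. In the same step C4-O3 rises to a double bond and C9-C1 rises to a double bond. C6-C4 drops to a single bond and C1-C7 drops to a single bond. At the transition state the reacting atoms O3, C4, C6, C7, C1 and C9 form a ring of six atoms, in the shape of a chair. The reaction as a whole, with its labels, reads `Clc1ccc([C@H:9]([O:3][CH:4]=[CH2:6])[CH:1]=[CH2:7])cc1>>Clc1ccc(/[CH:9]=[CH:1]/[CH2:7][CH2:6][CH:4]=[O:3])cc1`.

The reactant, `[CH2:6]=[CH:4][O:3][C@H:9]([CH:1]=[CH2:7])c1ccc(Cl)cc1`, is an ether of a single oxygen, O3, which joins C9 on one side to C4 on the other. C4 carries one hydrogen and is doubly bonded to C6, a terminal methylene carbon. C9 is the stereogenic carbon of the molecule. Its four partners are O3, a hydrogen, C1 and a para-chlorophenyl ring. C1 carries one hydrogen and is doubly bonded to C7, the second terminal methylene carbon. The aryl ring is thus the one substituent on the reacting atoms apart from hydrogen, and it stands on C9.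

The product, `[O:3]=[CH:4][CH2:6][CH2:7]/[CH:1]=[CH:9]/c1ccc(Cl)cc1`, is an open-chain unsaturated aldehyde with five carbons in its chain, in the sequence C4, C6, C7, C1, C9. O3 is now the carbonyl oxygen, and C4, still with its hydrogen, is the aldehyde carbon. C6 and C7 are the two methylene groups in the middle of the chain. C9 and C1 are the two carbons of an alkene drawn trans, each with one hydrogen. The para-chlorophenyl ring stays on C9, at the far end of the chain from the aldehyde, and C9 is stereogenic no longer.

43 reactions that we have computed ourselves make up a card of this reaction's class: each, as drawn, a Claisen-type [3,3]-sigmatropic rearrangement of an allyl vinyl or allyl aryl ether, sulfide or amine, each with a path that joins its two ends; all of them are computed here along the path that passes through a chair-shaped saddle point and forms the new stereogenic double bond in the (E) form, and start from a 4-substituted allyl vinyl ether. A barrier counts from the minimum at the reactant end of the path; all energies are electronic, at ωB97M-V/def2-TZVP//B3LYP-D3(BJ)/def2-SVP in the gas phase. Eight of ten barriers of the card lie between 27.7 kcal/mol and 30.9 kcal/mol; the median is 29.3 kcal/mol. The card's test on itself: each member is left out in turn and given the median of the others; the mean absolute error is 1.2 kcal/mol, and 86% of the estimates lie within two kcal/mol. The card's estimate for this reaction, made without it, comes to 29.3 kcal/mol. The barrier from the calculation itself is 28.8 kcal/mol. This barrier lies inside the span in which eight of ten of the card's barriers lie. At 0.5 kcal/mol too high, the estimate's miss is smaller than the card's mean error of 1.2 kcal/mol. At the saddle point, for C6-C7 the card's middle eight tenths run from 2.38 Å to 2.52 Å, the card's estimate is 2.48 Å, the calculated length 2.51 Å; for O3-C9 the card's middle eight tenths run from 1.92 Å to 1.97 Å, the card's estimate is 1.95 Å, the calculated length 1.95 Å. By how far its bonds have changed, this is a central transition state.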